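Put yourself in the forecaster's seat, with nothing but the drawn structures of `[H]/[O+:6]=[C-:7]\[CH:1]=[C:5](\C)[CH:3]1N[CH:9]1C>>C[C:5]1=[CH:3]N[CH:9](C)[C:7]([OH:6])=[CH:1]1` in front of you. The forecaster thought at once of a ring expansion, in which the three-membered ring would give way to a six-membered one. The forecaster pictured C7 as a carbon bearing a lone pair that would reach across to C9. It reasoned that C3 would act as the leaving carbon in a displacement inside the one molecule.

What do the structures themselves show? In the reactant `[H]/[O+:6]=[C-:7]\[CH:1]=[C:5](\C)[CH:3]1N[CH:9]1C`, C3 and C9 sit with the nitrogen in a ring of three atoms, and C3 is bonded to C5. C5 carries a methyl group and is joined by a double bond to C1. C1 is bonded to C7, which is drawn with a negative formal charge beside O6, drawn with a positive one. In the product `C[C:5]1=[CH:3]N[CH:9](C)[C:7]([OH:6])=[CH:1]1` there is a ring of six atoms. Between the two pictures C9-C3 breaks and C9-C7 forms. In the drawing C5-C3 rises to a double bond, C5-C1 drops to a single bond, C7-C1 rises to a double bond and C7-O6 drops to a single bond. The reacting atoms C9, C3, C5, C1 and C7 make up a ring of five atoms at the saddle point.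

How high did the forecaster think the barrier would be? The forecaster argued that the opening of the small ring and the new conjugation of the nitrogen in the product should drive the step. It reasoned that the hydroxy group on C7 would make the lone pair a better nucleophile, so that the barrier should come out moderate. And the geometry? The forecaster expected the new contact to develop at long range. It thought that the breaking bond would need only some stretching, so that the transition state should be early and look like the reactant.

Now to the calculation, geometry first. The saddle point shows 1.84 Å for C9-C3 and 2.33 Å for C9-C7 at the transition state. You also want to know how the bonds stand in terms of bond order, and for that one convention is needed: by bond order is meant the Wiberg bond order in the IAO basis, by charge the IAO charge, at B3LYP-D3(BJ)/def2-SVP on the data set's geometries. The calculation gives a C9-C3 bond order of 0.57 at the transition state and a C9-C7 bond order of 0.29. On how much of its change each has made: C9-C3 stands at 41% of its change in bond order, and C9-C7 stands at 29% of its change in bond order. The chain between them shows a C5-C3 bond order of 1.27, a C5-C1 bond order of 1.46 and a C7-C1 bond order of 1.40. On the averaged measure: the two forming and breaking bonds have made 35% of their change in bond order on average.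

Next come the energies, and again a convention: the level is B3LYP-D3/TZVP in the gas phase and the energies are given in electronic energy, unless something else is named; a barrier is counted from the reactant as the data set optimised it on its own. The RGD1 data set gives the energies, at B3LYP-D3/TZVP; ours, on the set's geometries, are the bond orders and charges, at B3LYP-D3(BJ)/def2-SVP; the set assigned the saddle point to this reaction with a trained classifier, and it reports no path followed from it at a DFT level. The data set lists this step in the opposite direction: the side told here as the reactant is the one that it lists as the product, and the barrier told here is counted from the data set's own energies of the saddle point and of that side. What does the climb cost? The calculation gives a barrier in electronic energy at B3LYP-D3/TZVP in the gas phase (above the reactant as the data set optimised it on its own) that comes to 40.9 kcal/mol. For the balance between the two sides it gives a reaction energy in electronic energy at B3LYP-D3/TZVP in the gas phase (between the molecules of the two sides, each as the data set optimised it on its own) that comes to -68.3 kcal/mol. For the way back it gives a reverse barrier of 109.2 kcal/mol in electronic energy at B3LYP-D3/TZVP in the gas phase (above the product as the data set optimised it on its own).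

Now go through the items one at a time. On the breaking bond: the blind forecast of 1.95 Å for C9-C3 at the transition state is 0.11 Å longer than the calculated value and counts as a hit. On the forming bond: the forecast of 2.35 Å for C9-C7 is 0.02 Å longer than the calculated value and counts as a hit. On the position of the saddle point: the blind forecast that the transition state would be early holds: the transition state is early. On the barrier: the blind forecast of 17.0 kcal/mol for the barrier in electronic energy at B3LYP-D3/TZVP in the gas phase (above the reactant as the data set optimised it on its own) lies 23.9 kcal/mol under the calculated value.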